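`C[O:9][C:1][CH2:8]c1cccc(C#N)c1`

Two bonds carry this lesson: H8-C1 has to form and H8-C8 has to break, in the reaction `C[O:9][C:1][CH2:8]c1cccc(C#N)c1>>C[O:9]/[CH:1]=[CH:8]/c1cccc(C#N)c1`.

Take the left-hand side and read it atom by atom with me. C1 is the carbene carbon: it is bonded to O9 and to C8, and it carries no hydrogen at all as drawn. O9 belongs to the methoxy group, so you have a methyl group on one side of that oxygen and C1 on the other. C8 is a carbon with two hydrogens, and H8 is one of those two; its remaining bond goes to a benzene ring, and that ring of six carbons carries a cyano group.

Now read the right-hand side. C1 carries the former H8, and C8 has kept its other hydrogen. Count the hydrogens on each carbon: C1 goes from none to one, and C8 goes from two to one. C8-C1 rises to a double bond. The methoxy group still sits on C1, the ring still sits on C8, and the cyano group is drawn unchanged. H8 is the atom that moves, from one carbon to its neighbour. As drawn, from left to right, this step is a 1,2-shift of hydrogen in a singlet carbene.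

You need two conventions in hand. Unless the sentence names something else, read every energy as electronic energy at B3LYP-D3(BJ)/def2-SVP in the gas phase and every barrier as measured from the minimum at the reactant end of the path. The bond orders are of Wiberg's kind, in the IAO basis and the charges are IAO charges.

Keep your eye on H8 and the two carbons, C8 and C1. Where does H8 stand relative to them? In the calculation, 3% of the way along the stretch of the path in which the bonds change, the electronic energy at B3LYP-D3(BJ)/def2-SVP in the gas phase lies 3.8 kcal/mol above the minimum at the reactant end of the path; H8-C1 measures 1.88 Å (bond order 0.06), H8-C8 measures 1.13 Å (0.85).

Where does the transition state lie on that stretch? The transition state lies at 58% of the stretch of the path in which the bonds change. How high does it stand? The climb comes out as a 19.1 kcal/mol barrier at B3LYP-D3(BJ)/def2-SVP in the gas phase, in electronic energy, above the minimum at the reactant end of the path. Beside it stands a 21.0 kcal/mol barrier at ωB97M-V/def2-TZVP//B3LYP-D3(BJ)/def2-SVP in the gas phase, in electronic energy, above the minimum at the reactant end of the path. And how far have the bond orders moved there? At the transition state the two forming and breaking bonds stand, on average, at 49% of their change in bond order; under 40% counts as early and over 60% as late, so it is central; the per cent of the stretch measures something else, the place on the way. The path has a single stage.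

Now return to H8, and with it to H8-C1 and H8-C8. Where does the atom stand on the other side of the transition state? On the computed path, 76% of the way along the stretch of the path in which the bonds change, the electronic energy at B3LYP-D3(BJ)/def2-SVP in the gas phase lies 11.5 kcal/mol above the minimum at the reactant end of the path; H8-C1 measures 1.21 Å (bond order 0.71), H8-C8 measures 1.52 Å (0.20).

From the point at 76% of that stretch the energy has 66.6 kcal/mol yet to fall to the minimum at the product end of the path. The calculation gives a reaction energy of -55.1 kcal/mol at B3LYP-D3(BJ)/def2-SVP in the gas phase, in electronic energy, between the minima at the two ends of the path.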